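`CO[CH2:3]/[CH:2]=[CH:5]\[CH:9]=[CH2:1]>>CO/[CH:3]=[CH:2]/[CH:5]=[CH:9]\[CH3:1]`

`FC(F)(F)[CH2:3]/[CH:2]=[CH:5]\[CH:9]=[CH2:1]>>FC(F)(F)/[CH:3]=[CH:2]/[CH:5]=[CH:9]\[CH3:1]`

Read from left to right, both reactions drawn here are of one class: each is a [1,5]-sigmatropic hydrogen shift.

The same five-carbon chain runs through the methoxy member and the trifluoromethyl member: C3, C2, C5, C9 and C1, in that order. Each starting material is a diene with double bonds at C2-C5 and C9-C1. One end of the chain is the methylene carbon C1; the other is C3, a saturated carbon with two hydrogens, one of them H3. In both reactions the H3-C1 bond forms and the H3-C3 bond breaks. C3-C2 and C5-C9 each rise to a double bond, while C2-C5 and C9-C1 each drop to a single bond. The one group that is changed stands on C3: a methoxy group in one member, a trifluoromethyl group in the other. C3 is the atom that gives up H3. Each product is again a diene, now with double bonds at C3-C2 and C5-C9, the group on C3 at one end of the chain and C1 as a methyl group at the other.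

One set of geometries, from B3LYP-D3(BJ)/def2-SVP, serves both levels; a gap is called only where it is larger than 1.0 kcal/mol; the two barriers have the same kind of zero: the reactant at its lowest located minimum; the barriers are given in electronic energy, in the gas phase.

The barriers at B3LYP/def2-SVP are 32.3 kcal/mol for the methoxy member and 36.5 kcal/mol for the trifluoromethyl member; the gap is 4.2 kcal/mol, and the lower barrier is the methoxy member's.

At B3LYP-D3(BJ)/def2-SVP one finds a barrier of 31.2 kcal/mol for the methoxy member and of 35.4 kcal/mol for the trifluoromethyl member: the two lie 4.2 kcal/mol apart, and the methoxy member has the lower barrier.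

Set against B3LYP/def2-SVP, B3LYP-D3(BJ)/def2-SVP moves the methoxy member's barrier by -1.1 kcal/mol and the trifluoromethyl member's by -1.1 kcal/mol; the gap, the trifluoromethyl member's barrier less the methoxy member's, stays at +4.2 kcal/mol: unchanged to the tenth.

For the 146 pairs counted in this class, which 105 reactions make up, a gap moves by 0.4 kcal/mol in the median where a barrier moves by 1.9 kcal/mol (sizes alone), and by 0.8 kcal/mol or less in eight pairs of ten; counted over the 59 pairs whose gap is called at B3LYP/def2-SVP: the same order at B3LYP-D3(BJ)/def2-SVP in 51, the other order in none, too close to call in 8; the count takes in this pair too.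

Turning to a further pair of the class, the estimate of the gap at B3LYP-D3(BJ)/def2-SVP is the gap at B3LYP/def2-SVP, to within 0.8 kcal/mol in eight cases of ten; the barriers themselves move at least twice as far: 1.9 kcal/mol in the median against 0.4 kcal/mol; these numbers leave aside how near either level comes to the truth.

Here the gap moves by 0.0 kcal/mol, which is within the allowance of 0.8 kcal/mol; the pair's order holds: the methoxy member has the lower barrier at B3LYP/def2-SVP and at B3LYP-D3(BJ)/def2-SVP.

How often such an estimate holds was counted on some computed cases of the class; for further cases it may hold less often.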